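`CC[N+:1](=[CH2:7])[O-:9].CC(=O)N=[C:2]=[S:8]`

Let us begin with the ring of five atoms in which the bonds change: N1, C7, S8, C2 and O9. Here is the reaction as drawn: `CC[N+:1](=[CH2:7])[O-:9].CC(=O)N=[C:2]=[S:8]>>CC[N:1]1[CH2:7][S:8]/[C:2](=N/C(C)=O)[O:9]1`.

The left partner is `CC[N+:1](=[CH2:7])[O-:9]`. N1 carries the ethyl group and a formal positive charge. C7 is a methylene end joined to N1 by a double bond, and O9 is joined to N1 by a single bond and carries a formal negative charge. So N1 stands in the middle of a chain of three atoms, with C7 at one end and O9 at the other. The right partner is `CC(=O)N=[C:2]=[S:8]`. C2 is the central carbon of the isothiocyanate group, with a double bond to S8 on one side and a double bond on the other side to the nitrogen that bears the acetyl group.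

The product is `CC[N:1]1[CH2:7][S:8]/[C:2](=N/C(C)=O)[O:9]1`. Read round its ring of five atoms: N1 is bonded to C7, C7 to S8, S8 to C2, C2 to O9, and O9 back to N1. Two bonds form, C7-S8 and O9-C2. C7-N1 drops to a single bond, and S8-C2 drops to a single bond. The bond from C2 to the acetyl-bearing nitrogen stays double, and N1 and O9 carry no formal charge in the product.

The step drawn here, read from left to right, is a 1,3-dipolar cycloaddition of a nitrone to an isothiocyanate. This way round at the carbon-sulfur double bond is one of several ways in which these two partners could add: at either double bond of the isothiocyanate group, and either way round at each; calculation alone does not settle which way such partners take in an experiment.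

We now walk along the path from the reactant end to the product end, with two conventions on the board. By bond order is meant the Wiberg bond order in the IAO basis. What follows is electronic energy at B3LYP-D3(BJ)/def2-SVP in the gas phase wherever nothing else is named, with each barrier counted from the complex of the two partners.

Our eyes go to C7 and S8, then to O9 and C2: 3% into the stretch of the path in which the bonds change, the electronic energy at B3LYP-D3(BJ)/def2-SVP in the gas phase stands at 4.4 kcal/mol above the complex of the two partners; C7-S8 is 3.00 Å long (bond order 0.05), O9-C2 is 2.38 Å long (0.09).

Where does the transition state lie? 46% of the stretch of the path in which the bonds change lies before the transition state. Judged by how far the bond changes have come, the transition state is early.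

How high does it stand? The climb comes out as a 12.6 kcal/mol barrier at B3LYP-D3(BJ)/def2-SVP in the gas phase, in electronic energy, above the complex of the two partners, beside a 13.5 kcal/mol barrier at ωB97M-V/def2-TZVP//B3LYP-D3(BJ)/def2-SVP in the gas phase, in electronic energy, above the complex of the two partners. The path has a single stage.

We return to C7 and S8, then to O9 and C2: 77% into the stretch of the path in which the bonds change, the electronic energy at B3LYP-D3(BJ)/def2-SVP in the gas phase stands at 6.0 kcal/mol above the complex of the two partners; C7-S8 is 2.30 Å long (bond order 0.64), O9-C2 is 1.45 Å long (0.90).

The path goes on beyond the point at 77% of that stretch: the energy there is still 12.0 kcal/mol above the minimum at the product end of the path. The calculation gives the step a reaction energy of -6.0 kcal/mol at B3LYP-D3(BJ)/def2-SVP in the gas phase, in electronic energy, between the minima at the two ends of the path. On the same geometries the more reliable ωB97M-V/def2-TZVP gives this step a reaction energy of -13.3 kcal/mol.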